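How far does the barrier of this step depend on the kind of calculation behind it, and what does that tell me about the next step of its kind?

Start with what the drawing shows at the reacting atoms: `CC/[CH:2]=[N+:5](/C)[O-:1].FC(F)(F)[C:7]#[CH:9]>>CC[C@@H:2]1[N:5](C)[O:1][CH:9]=[C:7]1C(F)(F)F`. The step drawn here, read from left to right, is a 1,3-dipolar cycloaddition of a nitrone to an alkyne.

In the nitrone, C2 carries an ethyl group and one hydrogen and is double-bonded to N5. N5 carries a methyl group and a formal positive charge. Its other neighbour is O1, which carries the formal negative charge. In the alkyne, C7 carries a trifluoromethyl group, C9 carries one hydrogen, and a triple bond joins these two carbons.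

The nitrone offers two ends, C2 and O1, with N5 between them. The alkyne offers C7 and C9. Two bonds form. C2-C7 joins the nitrone carbon to the alkyne carbon bearing the trifluoromethyl group, and O1-C9 joins the nitrone oxygen to the alkyne carbon bearing the hydrogen. C2-N5 drops to a single bond. C7-C9 is drawn as a triple bond in the alkyne and as a double bond in the product. At the transition state, the reacting atoms C2, N5, O1, C9 and C7 form a ring of five.

What is new in the product is a five-membered ring that carries no formal charges. C2 is now a stereocentre, bearing the ethyl group, its hydrogen and the new bond to C7.

Geometries from B3LYP-D3(BJ)/def2-SVP; on them electronic energies in the gas phase, barriers from the separated molecules. At B3LYP-D3(BJ)/def2-SVP this step's barrier is 2.3 kcal/mol, at B3LYP-D3(BJ)/def2-TZVP 7.5 kcal/mol: a move by +5.2 kcal/mol. That move has a median of +4.6 kcal/mol in its class (194 steps computed alike) and runs from +3.8 kcal/mol to +5.4 kcal/mol in eight of ten: this step lies inside that span. A next step of this class computed alike: its barrier at B3LYP-D3(BJ)/def2-SVP plus the class's median, give or take 0.8 kcal/mol, is what to expect at B3LYP-D3(BJ)/def2-TZVP: it held in eight of ten or more of these steps. For this step the sum is 6.9 kcal/mol and the barrier at B3LYP-D3(BJ)/def2-TZVP 7.5 kcal/mol: 0.6 kcal/mol apart, within the allowance.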